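Let us put both structures on the board and read them as drawn. The starting material is `FC(F)(F)c1ccc[c:6]([N+:1]#[C-:7])c1`, the product `FC(F)(F)c1ccc[c:6]([C:7]#[N:1])c1`. We have a benzene ring with two substituents. One is a trifluoromethyl group, and it is untouched from left to right. The other is a two-atom unit made of N1 and C7, joined by a triple bond on both sides of the arrow. In the reactant this unit hangs on the ring carbon C6 through N1, with a formal positive charge on N1 and a formal negative charge on the terminal C7. In the product the same unit hangs on C6 through C7, the nitrogen is the terminal atom, and the formal charges are gone. The trifluoromethyl group sits on a ring carbon that is separated from C6 by one ring position, so it is a neighbour of none of the reacting atoms.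

What has to happen is then short to write. C6-C7 forms. C6-N1 breaks. The link between N1 and C7 is drawn the same way at both ends, and we leave it alone. Three atoms carry the whole event, and C6 is common to both changing bonds.

That leaves us with questions. How does the path run? Where on it does the transition state lie? How high is it? And what do the two bonds to C6 look like at chosen places along the way?

On the shape of the path, the path runs in one stage. To follow the bonds we need a measure: the bond orders are of Wiberg's kind, in the IAO basis. We also need a convention for the energies: barriers are counted from the minimum at the reactant end of the path; unless something else is named they are given in electronic energy, in the gas phase, at B3LYP-D3(BJ)/def2-SVP.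

Now we walk from the reactant end. The thing to watch is C6 and its two partners, N1 and C7: how distant each one is from the ring carbon, and what bond order each contact carries. In the calculation, at 50% of the stretch of the path in which the bonds change the electronic energy at B3LYP-D3(BJ)/def2-SVP in the gas phase is 40.4 kcal/mol above the minimum at the reactant end of the path, with C6-C7 at 1.74 Å (bond order 0.50), C6-N1 at 1.63 Å (0.64).

For each bond we can also ask where its own midpoint falls. By the computed bond orders, C6-C7 reaches half of its change at 53% of the stretch of the path in which the bonds change, and C6-N1 reaches half of its change at 57% of that stretch.

Next we ask for the top of the profile. Here the transition state lies at 62% of that stretch, and judged by how far the bond changes have come, the transition state is central. For the height, the optimised saddle point stands for a 42.3 kcal/mol barrier in electronic energy above the minimum at the reactant end of the path at B3LYP-D3(BJ)/def2-SVP in the gas phase. A second energy on the same geometries yields a 37.3 kcal/mol barrier in electronic energy above the minimum at the reactant end of the path at ωB97M-V/def2-TZVP//B3LYP-D3(BJ)/def2-SVP in the gas phase.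

We go on beyond the saddle point and look again at the same three atoms, asking once more for the two distances to C6, the two bond orders and the energy. On the product side, at 73% of the stretch of the path in which the bonds change the electronic energy at B3LYP-D3(BJ)/def2-SVP in the gas phase is 40.4 kcal/mol above the minimum at the reactant end of the path, with C6-C7 at 1.58 Å (bond order 0.81), C6-N1 at 1.91 Å (0.29).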